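`C[C@H:7]([C:6](CC#N)=[O:4])[Si:1](C)(C)C`

Si1-O4 has to be made and Si1-C7 has to be broken in this reaction: `C[C@H:7]([C:6](CC#N)=[O:4])[Si:1](C)(C)C>>C/[CH:7]=[C:6](\CC#N)[O:4][Si:1](C)(C)C`. As drawn, from left to right, this step is a 1,3-shift of a silyl group from carbon to oxygen. The reactant, `C[C@H:7]([C:6](=[O:4])CC#N)[Si:1](C)(C)C`, is a ketone with a carbon substituent on each side of its carbonyl group. The carbonyl carbon is C6, and O4 is its oxygen, joined to it by a double bond. On one side of C6 stands a methylene group carrying a cyano group, and no bond in this arm changes. On the other side stands C7, a stereocentre as drawn, which bears a hydrogen, a methyl group and the silicon Si1. Apart from C7, Si1 carries three methyl groups, and these stay on silicon throughout: the group that moves is a trimethylsilyl group. Read along the chain, the reacting atoms run Si1, C7, C6, O4, with silicon at one end and oxygen at the other. Si1-C7 breaks and Si1-O4 forms. C7-C6 rises to a double bond and C6-O4 drops to a single bond. The product, `C/[CH:7]=[C:6](\CC#N)[O:4][Si:1](C)(C)C`, is a silyl enol ether. O4 now bears the trimethylsilyl group, and the new double bond joins C6, which keeps the cyanomethyl arm, to C7, which keeps its hydrogen and methyl group and is a stereocentre no longer. As drawn, the methyl group on C7 and the cyanomethyl arm on C6 stand on the same side of that double bond. On geometries from B3LYP-D3(BJ)/def2-SVP throughout: electronic energies in the gas phase, with barriers from the reactant at its lowest located minimum. 32.8 kcal/mol at M06-2X/def2-TZVP, 31.9 kcal/mol at ωB97M-V/def2-TZVP: this step's barrier moves by -0.9 kcal/mol between the two. Its class, 118 steps computed alike, has a median of -0.6 kcal/mol for that change, with eight of ten from -0.9 kcal/mol to -0.4 kcal/mol: this step lies at the lower edge of that span. A next step of this class computed alike: its barrier at M06-2X/def2-TZVP plus the class's median, give or take 0.3 kcal/mol, is what to expect at ωB97M-V/def2-TZVP: it held in eight of ten or more of these steps. This step's own sum, 32.2 kcal/mol, misses its barrier at ωB97M-V/def2-TZVP by 0.3 kcal/mol: within the allowance; without the median added the miss is 0.9 kcal/mol; this step is one of the 118 steps counted.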